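`O=[S@:2]1[CH2:1][CH:5]=[CH:7][C@H:3](c2ccc(Br)cc2)[O:6]1`

With a para-bromophenyl group on C3 and a doubly bonded oxygen on S2, the reactant and its products are drawn as `O=[S@:2]1[CH2:1][CH:5]=[CH:7][C@H:3](c2ccc(Br)cc2)[O:6]1>>O=[S:2]=[O:6].Brc1ccc(/[CH:3]=[CH:7]/[CH:5]=[CH2:1])cc1`. The step drawn here, read from left to right, is a retro-hetero-Diels-Alder loss of sulfur dioxide from a sultine to a diene. The sultine is a six-membered ring that runs S2, C1, C5, C7, C3, O6 and back to S2. S2 carries the unlabelled oxygen outside the ring and has two ring neighbours, the methylene carbon C1 and the ring oxygen O6. C1 bears two hydrogens and joins S2 to the alkene carbon C5. C5 and C7 share the one double bond of the ring, and each bears one hydrogen. C3 stands between C7 and O6; it bears one hydrogen and the para-bromophenyl group, which makes it a benzylic carbon attached to oxygen. S2 and C3 are both drawn as stereocentres. The bromine stays para to C3 on both sides of the arrow. Two bonds break, C1-S2 and C3-O6, and these are the two single bonds that tie the sulfur-oxygen unit to the carbon chain. C1-C5 rises to a double bond, C7-C3 rises to a double bond, and C5-C7 drops to a single bond. O6-S2 rises to a double bond. At the saddle point the reacting atoms form a ring of six atoms, exo in shape. The new molecules are sulfur dioxide, in which S2 now bears two doubly bonded oxygens, and the diene, a four-carbon chain with a terminal methylene at C1 and a trans double bond at C3, where the para-bromophenyl group and one hydrogen remain. Gas phase, electronic energies, barriers from the reactant at its lowest located minimum; the geometries come from B3LYP-D3(BJ)/def2-SVP. This step's barrier is 15.5 kcal/mol at B3LYP-D3(BJ)/def2-SVP and 10.6 kcal/mol at B3LYP-D3(BJ)/def2-TZVP: it moves by -4.9 kcal/mol. Over 82 steps of the class, computed alike, that change has a median of -4.6 kcal/mol; its middle eight tenths run from -5.3 kcal/mol to -3.2 kcal/mol: this step lies inside that span. For a next step of this class computed alike: add the class's median to the barrier at B3LYP-D3(BJ)/def2-SVP and allow for 1.4 kcal/mol: in eight of ten or more of these steps the sum lay that near the barrier at B3LYP-D3(BJ)/def2-TZVP. This step's own sum, 10.9 kcal/mol, misses its barrier at B3LYP-D3(BJ)/def2-TZVP by 0.3 kcal/mol: within the allowance; taken as it is, the barrier at B3LYP-D3(BJ)/def2-SVP misses that at B3LYP-D3(BJ)/def2-TZVP by 4.9 kcal/mol; this step is itself among the 82 steps counted. B3LYP-D3(BJ)/def2-TZVP puts this step's barrier too low: on the same geometries ωB97M-V/def2-TZVP gives 21.1 kcal/mol.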